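`C=C[C:9](C(=O)OC)=[N+:2]=[N-:6].C[C:5]#[C:4]Br>>C=C[C@@:9]1(C(=O)OC)[N:2]=[N:6][C:4](Br)=[C:5]1C`

`CC[C:9](C(=O)OC)=[N+:2]=[N-:6].C[C:5]#[C:4]Br>>CC[C@:9]1(C(=O)OC)[N:2]=[N:6][C:4](Br)=[C:5]1C`

As drawn, from left to right, either reaction is a 1,3-dipolar cycloaddition of a diazo compound to an alkyne.

One group separates the two drawings: C9 bears a vinyl group in the vinyl member and an ethyl group in the ethyl member. This group sits directly on C9, an atom that gains a bond in the reaction. The rest is shared. In each diazo compound, C9 also bears a methyl ester group and is double-bonded to N2, and N2 is double-bonded to the terminal nitrogen, N6. The partner in both members is the same three-carbon alkyne: C5 bears a methyl group, C4 bears a bromine atom, and a triple bond joins C5 and C4.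

Two bonds form, C9-C5 and N6-C4, and none breaks. C9-N2 drops to a single bond, and C5-C4 drops to a double bond. Each product is a ring of five atoms, running C9, N2, N6, C4, C5 and back to C9. The ring holds a double bond between the two nitrogens and another between C4 and C5. Bromine stays on C4 and the methyl group on C5. C9 becomes a ring carbon bearing the ester group and either the vinyl group or the ethyl group.

The zero of both barriers is the separated molecules; each structure is the one optimised in the gas phase, with the solvent model added by a single-point calculation; which barrier is the lower is said only for gaps over 1.0 kcal/mol; the kind of energy and the level stay the same throughout: electronic energy, at B3LYP-D3(BJ)/def2-SVP.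

In the gas phase the barrier is 16.1 kcal/mol for the vinyl member and 14.4 kcal/mol for the ethyl member; between the two lies a gap of 1.7 kcal/mol, the ethyl member being the lower.

The vinyl member's barrier stands at 16.9 kcal/mol and the ethyl member's at 15.1 kcal/mol in a conductor-like polarizable continuum model of toluene; the gap is 1.8 kcal/mol, and the lower barrier is the ethyl member's.

From the gas phase to the conductor-like model of toluene the vinyl member's barrier moves by +0.8 kcal/mol and the ethyl member's by +0.7 kcal/mol; the ethyl member's barrier less the vinyl member's makes a gap of -1.7 kcal/mol before the change and of -1.8 kcal/mol after, a move of 0.1 kcal/mol.

Among 326 counted pairs that 312 reactions of the class form, a gap moves by 0.3 kcal/mol in the median where a barrier moves by 0.9 kcal/mol (sizes alone), and by 0.7 kcal/mol or less in eight pairs of ten; the order that is called in the gas phase, in 225 pairs, stands in the conductor-like model of toluene in 211, is turned round in none and is too close to call in 14; the count takes in this pair too.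

With a further pair of the class in view, what the gap is in the gas phase serves as the estimate in the conductor-like model of toluene, and eight of ten stay within 0.7 kcal/mol of that; against a gap's 0.3 kcal/mol, a barrier's own median move is 0.9 kcal/mol: twice as much or more; none of these numbers says how accurate the continuum model is.

With 0.1 kcal/mol, the move of this pair's gap lies within the allowance of 0.7 kcal/mol; the pair's order holds: the ethyl member has the lower barrier in the gas phase and in the conductor-like model of toluene.

How often such an estimate holds was counted on some computed cases of the class; for further cases it may hold less often.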